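Notes to self on the propene plus carbodiimide ring closure. What the forecaster could see: the two drawn reactants, the drawn product, the list of bonds that change, and the question. What it could not see: any energy, any length, any bond order of the calculation.

Structures to start with. Partner A is `[CH2:5]=[CH:1]C`, which bears C1 and C5, and partner B is `N=[C:2]=[NH:6]`, which bears C2 and N6. The product is `[H]/N=[C:2]1\[CH2:5][CH:1](C)[NH:6]1`, a four-membered ring with an imine nitrogen left outside the ring on C2 and the methyl group on C1. To get there, C5-C2 forms and C1-N6 forms. In the drawing, C1-C5 drops to a single bond and N6-C2 drops to a single bond. The reacting atoms C1, C5, C2 and N6 make up the ring that has to close.

Now the forecast, retold briefly. The forecaster reasoned that C2 should be the site that accepts electrons and that C5 should be the site of propene that attacks. It argued that the methyl group on C1 would push density toward C5 and that this methyl would steady any positive character building on C1. From this the forecaster expected the carbon-carbon contact to be the tighter of the two at the saddle point, and it expected the carbon-nitrogen contact to be much longer and to close mostly on the way down to the ring. On the energy, the forecaster thought that this cumulene would be a weaker electron acceptor than a ketene and that propene would bring no help from a heteroatom. It therefore expected a costly climb, which it thought would pay for lost double bonding and for building a small ring. The forecaster assumed that the complex of the partners would be only weakly bound. With one bond on its way and the other just starting, the forecaster judged that the saddle point should be central.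

On to the calculation, geometry at the start. The optimised saddle point has C5-C2 measuring 1.79 Å at the transition state. On that carbon-carbon distance, the forecast of 1.95 Å for C5-C2 is 0.16 Å longer than the calculated value. For reference, the finished ring shows C5-C2 measuring 1.54 Å at the product end of the path. The other new contact comes out as C1-N6 measuring 2.35 Å at the transition state. The forecast of 2.45 Å for C1-N6 is 0.10 Å longer than the calculated value and counts as a hit. In the ring it ends as C1-N6 measuring 1.47 Å at the product end of the path. The vibration that carries the system over the top is a single imaginary frequency of 588i cm-1, and within it C5-C2 makes up 75% of the stretching of the two forming bonds in the imaginary mode.

Next question: how high is the climb? A convention to fix for these notes: barriers are counted from the complex of the two partners; unless something else is named they are given in electronic energy, in the gas phase, at ωB97M-V/def2-TZVP//B3LYP-D3(BJ)/def2-SVP. Splitting the saddle point into its two bent pieces, the electronic distortion energy of partner A at B3LYP-D3(BJ)/def2-SVP in the gas phase, 9.9 kcal/mol, is smaller than that of partner B, 41.3 kcal/mol. Set against these costs stands an electronic interaction energy of -13.3 kcal/mol between the two distorted partners at the transition state at B3LYP-D3(BJ)/def2-SVP in the gas phase. Counted from the free molecules, the computed value is a 38.0 kcal/mol barrier in electronic energy above the separated molecules at B3LYP-D3(BJ)/def2-SVP in the gas phase. The number that was asked for is a 46.7 kcal/mol barrier in electronic energy above the complex of the two partners at ωB97M-V/def2-TZVP//B3LYP-D3(BJ)/def2-SVP in the gas phase. Against this value, the blind forecast of 37.0 kcal/mol for the barrier in electronic energy above the complex of the two partners at ωB97M-V/def2-TZVP//B3LYP-D3(BJ)/def2-SVP in the gas phase lies 9.7 kcal/mol under the calculated value. The ring itself comes with a -15.0 kcal/mol reaction energy in electronic energy between the minima at the two ends of the path at ωB97M-V/def2-TZVP//B3LYP-D3(BJ)/def2-SVP in the gas phase.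

Last question: how far along are the bonds at the top? A definition for what follows: by bond order is meant the Wiberg bond order in the IAO basis, by charge the IAO charge, at B3LYP-D3(BJ)/def2-SVP. For the carbon-carbon bond, C5-C2 has covered 60% of the way to its product bond order at the transition state. For the carbon-nitrogen bond, C1-N6 has covered 21% of the way to its product bond order. Averaging the pair, the two forming bonds have made 41% of their change in bond order on average. The two old double bonds appear as C1-C5 with a bond order of 1.33 and N6-C2 with a bond order of 1.57. Electron count between the pieces: partner A has given up 0.28 e of charge at the transition state. Regarding where the saddle point sits along the path, the blind forecast that the transition state would be central holds: this is a central transition state.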